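`FC(F)(F)/[CH:6]=[CH:1]/[CH:9]=[CH2:3].Brc1ccc(C[CH:2]=[O:8])cc1`

The bonds to make are C3-C2 and C6-O8, in the step `FC(F)(F)/[CH:6]=[CH:1]/[CH:9]=[CH2:3].Brc1ccc(C[CH:2]=[O:8])cc1>>FC(F)(F)[C@@H:6]1[CH:1]=[CH:9][CH2:3][C@@H:2](Cc2ccc(Br)cc2)[O:8]1`. Read the drawing from the left. The diene is a four-carbon chain with the trifluoromethyl group on C6 and a methylene end at C3. Its partner is an aldehyde, with a bromobenzyl group on the carbonyl carbon C2 and with O8 as the carbonyl oxygen. C3 has to reach C2 and C6 has to reach O8, so the two ends of the diene close onto the carbon-oxygen double bond. A six-membered ring comes out, made of C6, C1, C9, C3, C2 and O8. The rest of the work lies in the existing bonds: C2-O8 drops to a single bond, C3-C9 drops to a single bond, C1-C6 drops to a single bond, and C9-C1 rises to a double bond.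

The step drawn here, read from left to right, is a hetero-Diels-Alder reaction of a diene with a heterodienophile. The transition state here is exo, with the reacting atoms in a ring of six atoms.

How high is the top of this path? And when somebody quotes the barrier for this one saddle point, which number do they mean? One structure can carry several figures, all of them correct, and anyone planning a reaction wants to know which one is in front of them.

For a start, unless something else is named, an energy here is an electronic energy at ωB97M-V/def2-TZVP on geometries from B3LYP-D3(BJ)/def2-SVP in the gas phase and a barrier is counted from the separated molecules. The saddle point then carries a barrier of 25.2 kcal/mol above the separated molecules, in electronic energy at ωB97M-V/def2-TZVP//B3LYP-D3(BJ)/def2-SVP in the gas phase.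

Now go from one kind of energy to the next. The saddle point stays the same through all of this; what changes is the way its energy is counted. The first correction gives a barrier of 27.5 kcal/mol above the separated molecules, in electronic energy with zero-point energy at ωB97M-V/def2-TZVP//B3LYP-D3(BJ)/def2-SVP in the gas phase. The next one gives a barrier of 26.5 kcal/mol above the separated molecules, in enthalpy at ωB97M-V/def2-TZVP//B3LYP-D3(BJ)/def2-SVP in the gas phase.

Next comes the quantity that a rate constant depends on: the height of the saddle point once the heat and motion of the molecules at a given temperature are counted in. For this step the calculation arrives at a barrier of 41.7 kcal/mol above the separated molecules, in free energy (harmonic, 1 atm) at ωB97M-V/def2-TZVP//B3LYP-D3(BJ)/def2-SVP in the gas phase. Taken as a correction on its own, going from electronic energy to free energy (harmonic, 1 atm) at B3LYP-D3(BJ)/def2-SVP in the gas phase raises the barrier, counted from the separated molecules, by 16.5 kcal/mol.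

The low modes are the next thing to handle, and the calculation then has a barrier of 42.9 kcal/mol above the separated molecules, in free energy (low modes after Grimme, 1 atm) at ωB97M-V/def2-TZVP//B3LYP-D3(BJ)/def2-SVP in the gas phase. The standard state is the remaining choice, and the harmonic treatment then shows a barrier of 39.9 kcal/mol above the separated molecules, in free energy (harmonic, 1 M) at ωB97M-V/def2-TZVP//B3LYP-D3(BJ)/def2-SVP in the gas phase. With both choices made, the figure is a barrier of 41.0 kcal/mol above the separated molecules, in free energy (low modes after Grimme, 1 M) at ωB97M-V/def2-TZVP//B3LYP-D3(BJ)/def2-SVP in the gas phase.

Where does the step lead once the ring is closed? The path ends on a reaction energy that comes to -26.2 kcal/mol between the minima at the two ends of the path, in electronic energy at ωB97M-V/def2-TZVP//B3LYP-D3(BJ)/def2-SVP in the gas phase. The calculation also has a reaction energy that comes to -24.1 kcal/mol between the minima at the two ends of the path, in electronic energy at B3LYP-D3(BJ)/def2-SVP in the gas phase.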